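How far along its path does the saddle point of this step lie, and where does that stand among the steps of its class?

Let us begin at the reactant end of the path, before any bond has started to change. The whole step, as drawn, is `COB(OC)[C@@H]1[C@@H](C)[C@H:4]2[C:8](=O)[O:1][C@@H:3]1[CH:9]=[CH:6]2>>O=[C:8]=[O:1].COB(OC)[C@@H]1[C@@H](C)[CH:4]=[CH:6][CH:9]=[CH:3]1`.

As drawn, from left to right, this step is a retro-Diels-Alder loss of carbon dioxide from the bicyclic adduct of a 2-pyrone and an alkene.

Now take the reactant on its own, with its labels: `COB(OC)[C@@H]1[C@@H](C)[C@H:4]2[C:8](=O)[O:1][C@@H:3]1[CH:9]=[CH:6]2`. It is a single molecule with two bridgehead carbons, C3 and C4, joined by three bridges. One bridge is O1 and C8: O1 is bonded to C3, C8 is bonded to C4, and C8 carries a carbonyl oxygen. Another bridge is the alkene, with C9 bonded to C3, C6 bonded to C4, and a double bond between C9 and C6. The remaining bridge is a pair of saturated carbons without labels.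

Those two unlabelled carbons carry the substituents of the step. The one bonded to C3 bears the dimethoxyboryl group, with boron directly on the ring carbon. The one bonded to C4 bears a methyl group. C3 and C4 themselves each carry one hydrogen, and so do C9 and C6. The groups therefore stand next to the reacting atoms, one on each side.

Read around the carbons alone: C3, C9, C6, C4 and the two unlabelled carbons make a six-membered ring.

Two bonds break in this step: C4-C8 and C3-O1. No bond is drawn between atoms that were apart in the reactant. Cutting these two bonds frees the O1 and C8 bridge, and it leaves as `O=[C:8]=[O:1]`. O1-C8 rises to a double bond, and C8 keeps its carbonyl oxygen, so the departing fragment has two carbon-oxygen double bonds.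

The six-membered ring stays whole and becomes `COB(OC)[C@@H]1[C@@H](C)[CH:4]=[CH:6][CH:9]=[CH:3]1`. C4-C6 rises to a double bond, C9-C3 rises to a double bond, and C6-C9 drops to a single bond. The dimethoxyboryl group and the methyl group stay on their carbons, which remain bonded to each other. In the product, the boron-bearing carbon is bonded to the alkene carbon C3, and the methyl-bearing carbon is bonded to the alkene carbon C4.

Counted from the minimum at the reactant end of the path, the energies are electronic, at B3LYP-D3(BJ)/def2-SVP in the gas phase; how far a bond has come is measured by the share made of its change in Wiberg bond order from end to end of the path. The step has a barrier of 30.1 kcal/mol and a reaction energy of -6.9 kcal/mol. At the saddle point C4-C8 measures 1.76 Å (bond order 0.62) and C3-O1 measures 2.23 Å (bond order 0.25). On the mean the two breaking bonds have come 54% of their way at the saddle point; the 246 steps of its class computed alike show a median of 54%, eight of ten between 53% and 55%: this step lies at that median. Cut in two at their median reaction energy, -9.5 kcal/mol, these steps stand so: the more downhill half has its saddle points at a median of 54%, the other half at 54%: within a point of each other: in this class the two halves do not part; this step is of the less downhill half. Beside two other classes computed alike, from the most downhill on, each with its median reaction energy and the median of how far the bonds have come at its saddle points: 37 steps of the kind a 1,3-dipolar cycloaddition of a nitrile ylide to a nitrile: -58.2 kcal/mol, 23%; this step's own class, 246 steps: -9.5 kcal/mol, 54%; 35 steps of the kind a 1,5-shift of an acyl group from oxygen to nitrogen: -6.4 kcal/mol, 37%. In 0 of every 100 steps of this step's class the bond that stands in C4-C8's place is further along at the saddle point than the one in C3-O1's, in 100 the other way round; in 0 the two are level or no call can be made; in this step C3-O1 is the further along. Within one point of the median of this step's class: there lie eight of ten or more of its steps, and so much a next step of the class has to allow for. This step's barrier is better taken from ωB97M-V/def2-TZVP, which on the same geometries gives 37.4 kcal/mol.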